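`CC(=O)/[CH:7]=[N+:3](/C)[O-:1].COC(=O)[C:2]#[C:6]C(F)(F)F`

Two bonds have to be made: C7-C2 forms and O1-C6 forms. They join `CC(=O)/[CH:7]=[N+:3](/C)[O-:1]` to `COC(=O)[C:2]#[C:6]C(F)(F)F`, and the product `COC(=O)[C:2]1=[C:6](C(F)(F)F)[O:1][N:3](C)[C@H:7]1C(C)=O` holds a ring of five atoms. As drawn, C7-N3 drops to a single bond and C2-C6 drops to a double bond. At the transition state the reacting atoms form a ring of five atoms. How high is the saddle point, and against what is its height counted?

A convention comes ahead of any value: unless something else is named, an energy here is an electronic energy at ωB97M-V/def2-TZVP on geometries from B3LYP-D3(BJ)/def2-SVP in the gas phase, and a barrier is counted from the separated molecules. For this saddle point the calculation gives a barrier in electronic energy above the separated molecules at ωB97M-V/def2-TZVP//B3LYP-D3(BJ)/def2-SVP in the gas phase that comes to 2.6 kcal/mol.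

What does the zero-point energy do to this value? With it included, the result is a barrier in electronic energy with zero-point energy above the separated molecules at ωB97M-V/def2-TZVP//B3LYP-D3(BJ)/def2-SVP in the gas phase that comes to 3.2 kcal/mol.

And the enthalpy? The thermal terms lead to a barrier in enthalpy above the separated molecules at ωB97M-V/def2-TZVP//B3LYP-D3(BJ)/def2-SVP in the gas phase that comes to 3.0 kcal/mol.

What happens on the way to the free energy? Here the computed value is a barrier in free energy (harmonic, 1 atm) above the separated molecules at ωB97M-V/def2-TZVP//B3LYP-D3(BJ)/def2-SVP in the gas phase that comes to 17.3 kcal/mol. On the geometry level itself, going from electronic energy to free energy (harmonic, 1 atm) at B3LYP-D3(BJ)/def2-SVP in the gas phase raises the barrier, counted from the separated molecules, by 14.7 kcal/mol.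

Does the treatment of the low modes matter? Handled in the other way, the same saddle point has a barrier in free energy (low modes after Grimme, 1 atm) above the separated molecules at ωB97M-V/def2-TZVP//B3LYP-D3(BJ)/def2-SVP in the gas phase that comes to 17.9 kcal/mol.

Which standard state is meant? The standard state of a free energy for dissolved species is a fixed concentration of each species, one mole per litre by convention, in place of a fixed pressure of an ideal gas. With that choice the harmonic treatment yields a barrier in free energy (harmonic, 1 M) above the separated molecules at ωB97M-V/def2-TZVP//B3LYP-D3(BJ)/def2-SVP in the gas phase that comes to 15.4 kcal/mol. The treatment of low modes after Grimme yields a barrier in free energy (low modes after Grimme, 1 M) above the separated molecules at ωB97M-V/def2-TZVP//B3LYP-D3(BJ)/def2-SVP in the gas phase that comes to 16.0 kcal/mol.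

From where else can the count start? For the other starting point the calculation finds a barrier in electronic energy above the complex of the two partners at ωB97M-V/def2-TZVP//B3LYP-D3(BJ)/def2-SVP in the gas phase that comes to 12.1 kcal/mol. The free energy from the same starting point is a barrier in free energy (harmonic, 1 atm) above the complex of the two partners at ωB97M-V/def2-TZVP//B3LYP-D3(BJ)/def2-SVP in the gas phase that comes to 13.5 kcal/mol.

How far apart do the two zeros lie? On the level of the geometries, counted from the complex of the two partners the barrier in electronic energy at B3LYP-D3(BJ)/def2-SVP in the gas phase is 13.5 kcal/mol higher than counted from the separated molecules. The depth of the complex is no sharp number here: in a double-zeta basis close partners borrow each other's basis functions, and that lowers both the complex and the transition state by a few kcal/mol against the separated molecules.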